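`CC(C)O/[CH:6]=[CH:4]\[CH2:9][O:8][C:3]#[N:2]>>CC(C)O[C@@H:6]([CH:4]=[CH2:9])[N:2]=[C:3]=[O:8]`

`Clc1cccc(/[CH:6]=[CH:4]\[CH2:9][O:8][C:3]#[N:2])c1>>Clc1cccc([C@H:6]([N:2]=[C:3]=[O:8])[CH:4]=[CH2:9])c1`

Read from left to right, both reactions drawn here are of one class: each is a [3,3]-sigmatropic rearrangement of an allylic cyanate or thiocyanate to an isocyanate or isothiocyanate.

What stays the same in both: the reacting chain. C6 is double-bonded to C4, C4 carries the methylene carbon C9, C9 holds O8, and O8 carries the cyano group, with C3 triple-bonded to N2. So each reactant is an allylic cyanate. In the isopropoxy member and the 3-chlorophenyl member alike, N2-C6 forms and O8-C9 breaks. C4-C6 drops to a single bond, C9-C4 rises to a double bond and C3-O8 rises to a double bond, while N2-C3 goes from triple to double. At the transition state the reacting atoms form a ring of six atoms: N2, C3, O8, C9, C4 and C6.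

The one change is the group on C6, an atom that gains a bond. In the isopropoxy member, that group is bound to C6 through its oxygen. In the 3-chlorophenyl member, a benzene ring is bound to C6 through a ring carbon, with the chlorine meta to that carbon. Each product is an isocyanate: C6 now holds N2, a hydrogen, the varied group and C4, and C4 and C9 form a vinyl end. C6 is a stereocentre as drawn.

At 1.0 kcal/mol or less a gap counts as too close to call; for either member a barrier is the height above the reactant at its lowest located minimum; no structure is optimised anew for the other kind of energy: geometries and harmonic frequencies are those of B3LYP-D3(BJ)/def2-SVP; the numbers compared are barriers at B3LYP-D3(BJ)/def2-SVP in the gas phase; for the free energies every molecule counts as an ideal gas at 1 atm and 298.15 K.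

The isopropoxy member comes to a barrier of 9.3 kcal/mol in electronic energy, the 3-chlorophenyl member to one of 14.8 kcal/mol; between the two lies a gap of 5.5 kcal/mol, the isopropoxy member being the lower.

In free energy, the isopropoxy member has a barrier of 8.7 kcal/mol and the 3-chlorophenyl member one of 14.3 kcal/mol: the two lie 5.6 kcal/mol apart, and the isopropoxy member has the lower barrier.

With the change of the kind of energy the isopropoxy member's barrier moves by -0.6 kcal/mol and the 3-chlorophenyl member's by -0.5 kcal/mol; the gap, the 3-chlorophenyl member's barrier less the isopropoxy member's, goes from +5.5 kcal/mol to +5.6 kcal/mol: a move of 0.1 kcal/mol.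

Taking the counted pairs of the class together, 209 pairs of 152 reactions, the sizes of the moves have these medians: 0.6 kcal/mol for a barrier, 0.4 kcal/mol for a gap; for eight of ten gaps the move is 1.1 kcal/mol or less; where the gap is called in electronic energy, in 143 pairs, the order holds in free energy in 127, turns in none and is too close to call in 16; this pair is one of those counted.

Turning to a further pair of the class, the gap in electronic energy stands for the gap in free energy, give or take 1.1 kcal/mol in eight cases of ten; against a gap's 0.4 kcal/mol, a barrier's own median move is 0.6 kcal/mol: more, but not twice as much; none of these numbers says how accurate the harmonic treatment is.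

Here the gap moves by 0.1 kcal/mol, which is within the allowance of 1.1 kcal/mol; the order of the two holds, with the isopropoxy member the lower in electronic energy as in free energy.

How often such an estimate holds was counted on some computed cases of the class; for further cases it may hold less often.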